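In `[H]/N=[C:6](\[C:9](=O)O)[CH2:4][N:5](C)C>>N=[C:6]=[CH2:4].C[N:5](C)[C:9](=O)O`, the bond to be made is N5-C9 and the bonds to be broken are C9-C6 and C4-N5. This step is classed by the bonds that change in it: a carbon-nitrogen bond forms, a carbon-carbon bond breaks, a carbon-nitrogen bond breaks and a carbon-carbon single bond becomes a double bond; the other members are steps that start from one molecule, taken from two public data sets and computed anew, that share this pattern. The class takes in which changing bonds share an atom and leaves out all else in a structure; in size the members go up to 10 non-hydrogen atoms. The reactant, `[H]/N=[C:6](/[CH2:4][N:5](C)C)[C:9](=O)O`, is an imino acid on a three-carbon chain. C6 is the imine carbon: it carries a double bond to the imine nitrogen and single bonds to C4 and C9. C9 is the carbon of the carboxylic acid group, with its carbonyl oxygen and its hydroxyl group. C4 is a methylene carbon that links C6 to N5. N5 is a tertiary amine nitrogen and bears two methyl groups besides C4. In the reactant, the atoms C9, C6, C4 and N5 form an open chain with C9 and N5 at its two ends. At the saddle point these reacting atoms form a ring of four atoms. One molecule gives two. In the ketenimine `[CH2:4]=[C:6]=N`, C4-C6 rises to a double bond, so that C6 bears two double bonds, one to C4 and one to the imine nitrogen, and C4 is a methylene end. The other product, `C[N:5](C)[C:9](=O)O`, is a carbamic acid, in which the new N5-C9 bond places the dimethylamino group on the carbon of the acid group. Barriers from the minimum at the reactant end of the path, in electronic energy, in the gas phase, on geometries optimised at B3LYP-D3(BJ)/def2-SVP. This step's barrier reads 91.9 kcal/mol at M06-2X/def2-TZVP and 92.4 kcal/mol at ωB97M-V/def2-TZVP, a move by +0.5 kcal/mol. For that change the class's median is +0.1 kcal/mol over 419 steps computed alike; eight of ten lie between -1.2 kcal/mol and +1.2 kcal/mol; this step lies inside that span. The class's median move is small, +0.1 kcal/mol, so it is the allowance that counts; the barrier at ωB97M-V/def2-TZVP of a next step computed alike is estimated by its barrier at M06-2X/def2-TZVP with the class's median added, give or take 1.3 kcal/mol: in the class itself that held for eight of ten or more of the steps. Taken as it is, this step's barrier at M06-2X/def2-TZVP misses the one at ωB97M-V/def2-TZVP by 0.5 kcal/mol; the sum with the median, 92.0 kcal/mol, is 0.4 kcal/mol off, within the allowance. This step belongs to the 419 steps counted.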